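Student: If I take the same saddle point and recompute it at other levels of theory, how far does the barrier differ from level to level?

Tutor: Let us begin with the two molecules as drawn. One of them, `C[CH:1]=[C:3]=O`, has C1 carrying a methyl group and a hydrogen. C1 is doubly bonded to C3, and C3 is doubly bonded to its own oxygen. The other molecule, `CC(C)OC[CH:9]=[O:5]`, is an aldehyde. Its C9 carries a hydrogen and is doubly bonded to O5, and on its remaining side stands a methylene group whose oxygen bears an isopropyl group.

Now compare these with the product, `CC(C)OC[C@@H:9]1[O:5][C:3](=O)[C@H:1]1C`. C1-C9 forms and C3-O5 forms, while C1-C3 drops to a single bond and C9-O5 drops to a single bond. The product holds a four-membered ring of C1, C3, O5 and C9, with the methyl group on C1 and the side chain on C9.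

The saddle point of this step and the minima on both sides were optimised at B3LYP-D3(BJ)/def2-SVP, in the gas phase. Every other level here is a single point on those structures. That leaves three open questions. What does going from the geometry's own level to each other level do to the barrier? What is the barrier at each level? And what is the reaction energy at each?

One convention covers everything below: barriers are counted from the separated molecules; unless something else is named they are given in electronic energy, in the gas phase, at B3LYP-D3(BJ)/def2-SVP.

Start with a level that keeps the basis set of the geometry's own level. In electronic energy in the gas phase, the change from B3LYP-D3(BJ)/def2-SVP to B3LYP/def2-SVP//B3LYP-D3(BJ)/def2-SVP raises the barrier, counted from the separated molecules, by 5.6 kcal/mol.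

In the next level, the basis set alone is changed. In electronic energy in the gas phase, the change from B3LYP-D3(BJ)/def2-SVP to B3LYP-D3(BJ)/def2-TZVP//B3LYP-D3(BJ)/def2-SVP raises the barrier, counted from the separated molecules, by 2.8 kcal/mol.

The level after that changes functional and basis set at once. In electronic energy in the gas phase, the change from B3LYP-D3(BJ)/def2-SVP to M06-2X/6-31G(d)//B3LYP-D3(BJ)/def2-SVP raises the barrier, counted from the separated molecules, by 2.8 kcal/mol.

Another level again changes both names. In electronic energy in the gas phase, the change from B3LYP-D3(BJ)/def2-SVP to PBE0-D3(BJ)/def2-TZVP//B3LYP-D3(BJ)/def2-SVP moves the barrier, counted from the separated molecules, by 0.7 kcal/mol, which counts as about the same.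

One more level remains, and it too changes both. In electronic energy in the gas phase, the change from B3LYP-D3(BJ)/def2-SVP to ωB97M-V/def2-TZVP//B3LYP-D3(BJ)/def2-SVP raises the barrier, counted from the separated molecules, by 4.2 kcal/mol.

With the shifts in hand, what are the barriers themselves, taken in that same order of levels and headed by the geometry's own? Keeping the structures of the saddle point and of the minima on both sides as B3LYP-D3(BJ)/def2-SVP gave them, the barrier in electronic energy above the separated molecules in the gas phase is 17.6 kcal/mol at B3LYP-D3(BJ)/def2-SVP, 23.1 kcal/mol at B3LYP/def2-SVP, 20.4 kcal/mol at B3LYP-D3(BJ)/def2-TZVP, 20.3 kcal/mol at M06-2X/6-31G(d), 16.9 kcal/mol at PBE0-D3(BJ)/def2-TZVP and 21.7 kcal/mol at ωB97M-V/def2-TZVP.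

That leaves the reaction energy, from the separate molecules on the left to the separate product on the right, and we keep the same order of levels. For this step the calculation finds a reaction energy in electronic energy between the separate, relaxed molecules of the two sides at B3LYP-D3(BJ)/def2-SVP in the gas phase that comes to -38.0 kcal/mol. Then comes a reaction energy in electronic energy between the separate, relaxed molecules of the two sides at B3LYP/def2-SVP//B3LYP-D3(BJ)/def2-SVP in the gas phase that comes to -32.1 kcal/mol. Next stands a reaction energy in electronic energy between the separate, relaxed molecules of the two sides at B3LYP-D3(BJ)/def2-TZVP//B3LYP-D3(BJ)/def2-SVP in the gas phase that comes to -30.6 kcal/mol. After it comes a reaction energy in electronic energy between the separate, relaxed molecules of the two sides at M06-2X/6-31G(d)//B3LYP-D3(BJ)/def2-SVP in the gas phase that comes to -42.2 kcal/mol. The fifth entry is a reaction energy in electronic energy between the separate, relaxed molecules of the two sides at PBE0-D3(BJ)/def2-TZVP//B3LYP-D3(BJ)/def2-SVP in the gas phase that comes to -40.0 kcal/mol. The sixth and closing entry is a reaction energy in electronic energy between the separate, relaxed molecules of the two sides at ωB97M-V/def2-TZVP//B3LYP-D3(BJ)/def2-SVP in the gas phase that comes to -37.6 kcal/mol.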